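Start with what the forecaster had on the desk: the drawn structures, the bonds that change, the level, the medium and the question. It saw no energy, no length and no charge from the calculation. The reaction as drawn is `FC(F)(F)c1cccc([CH2:4][OH:5])c1.FC[CH:2]=[O:8]>>FC(F)(F)c1cccc([CH:4]=[O:5])c1.FC[CH2:2][OH:8]`. As drawn, from left to right, this step is an uncatalysed transfer of two hydrogens from an alcohol to a carbonyl group. Partner A is `[OH:5][CH2:4]c1cccc(C(F)(F)F)c1`, which bears H5, C4, O5 and H4, and partner B is `[O:8]=[CH:2]CF`, which bears C2 and O8. Partner A leaves the step as `O=Cc1cccc(C(F)(F)F)c1` and partner B leaves it as `OCCF`.

Anyone can read the bookkeeping off the drawing. H4 has to leave C4 and land on C2, and H5 has to leave O5 and land on O8. Two new bonds form, H4-C2 and H5-O8, and two break, H4-C4 and O5-H5. Meanwhile C4-O5 rises to a double bond and C2-O8 drops to a single bond. A trifluoromethyl group sits on the aryl ring of partner A, and a fluoromethyl group stands next to C2 in partner B.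

The forecaster pictured H4 moving as a hydride and H5 moving as a proton in one coupled event. With no metal or acid to polarize the carbonyl group, that event would have to build up charge separation. The forecaster reasoned that this separation would cost energy and push the barrier up. The forecaster thought the trifluoromethyl group would make C4 a poorer hydride donor and raise the barrier. The fluoromethyl group should make the carbonyl group of partner B a better hydride acceptor and pull the barrier down. The forecaster argued that the conjugation gained by the new aldehyde would leave the step close to thermoneutral. The transition state should then stand near the middle of the path. The forecaster expected the transfer of H5 between the two oxygens to be close to symmetric. The forecaster expected the transfer of H4 between the two carbons to be the more stretched of the pair. It guessed one length for H5-O8 and one for H4-C4. The forecaster concluded with one figure for the barrier and a call on where the transition state would stand.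

Now to the calculation. What follows is electronic energy at ωB97M-V/def2-TZVP on geometries from B3LYP-D3(BJ)/def2-SVP in the gas phase, with each barrier counted from the complex of the two partners, wherever nothing else is named. For the whole step the calculation gives a -2.1 kcal/mol reaction energy between the minima at the two ends of the path, in electronic energy at ωB97M-V/def2-TZVP//B3LYP-D3(BJ)/def2-SVP in the gas phase. How high is the climb on the way there? One set of structures, the saddle point and the minima on both sides as optimised at B3LYP-D3(BJ)/def2-SVP, gives a barrier in electronic energy above the complex of the two partners in the gas phase of 27.1 kcal/mol at B3LYP-D3(BJ)/def2-SVP, 32.5 kcal/mol at M06-2X/6-311+G(d,p), 24.7 kcal/mol at PBE0-D3(BJ)/def2-TZVP, 30.6 kcal/mol at ωB97X-D/def2-SVP and 32.7 kcal/mol at ωB97M-V/def2-TZVP. The blind forecast of 31.0 kcal/mol for the barrier in electronic energy above the complex of the two partners at ωB97M-V/def2-TZVP//B3LYP-D3(BJ)/def2-SVP in the gas phase was 1.7 kcal/mol too low, which counts as a hit.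

Next comes the geometry, beginning with the hydrogen that travels between the oxygens. H5 starts out on O5, with O5-H5 measuring 0.97 Å at the reactant end of the path. The optimised saddle point has O5-H5 measuring 1.16 Å at the transition state and H5-O8 measuring 1.24 Å. The forecast of 1.15 Å for H5-O8 was 0.09 Å too short, which counts as a hit.

The carbon side opens with H4-C4 measuring 1.11 Å at the reactant end of the path. At the saddle point the structure has H4-C2 measuring 1.33 Å at the transition state and H4-C4 measuring 1.36 Å. The forecast of 1.36 Å for H4-C4 was exactly right, which counts as a hit. The new bonds finish with H4-C2 measuring 1.11 Å at the product end of the path and H5-O8 measuring 0.97 Å.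

Lengths give the shape of the saddle point, and bond orders give the second view of it. Charges are IAO charges and bond orders are Wiberg bond orders in the IAO basis, at B3LYP-D3(BJ)/def2-SVP. The bond order of H4-C4 at the transition state, 0.45, and that of O5-H5, 0.48, are about the same. The bond order of H4-C2 at the transition state, 0.46, is larger than that of H5-O8, 0.39. The two carbon-oxygen bonds stand with C4-O5 with a bond order of 1.28 at the transition state and C2-O8 with a bond order of 1.33.

How far has each transfer come? H4-C4 has covered 52% of the way to its product bond order, and H4-C2 has covered 49% of the way to its product bond order. H4-C4 and H4-C2 are about equally far along at the transition state. On the oxygen side, O5-H5 has covered 44% of the way to its product bond order at the transition state, and H5-O8 has covered 44% of the way to its product bond order. H5-O8 and O5-H5 are about equally far along at the transition state. Along the path H4-C4 and O5-H5 change together, and the path has a single stage. On average the four forming and breaking bonds stand at 47% of their change in bond order at the transition state. The blind forecast that the transition state would be central holds: the transition state is central.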